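`CC(C)[C:8]1=[CH:5][C@:4](C)([C:7](C)=O)[CH:2]=[CH:9]1`

A: Start with what sits on the reacting atoms. C4 is a ring carbon that carries a methyl group and an acetyl group, and the carbonyl carbon of that acetyl group is C7. C7 also bears its own methyl group and the carbonyl oxygen. The neighbouring ring carbon C5 carries one hydrogen, and beside it stands C8 with the isopropyl group. C2 and C9 each carry a hydrogen and complete the ring of five carbons.

B: Draw it out for me.

A: `CC(C)[C:8]1=[CH:5][C@:4](C)([C:7](C)=O)[CH:2]=[CH:9]1>>CC(C)[C:8]1=[CH:9][CH:2]=[C:4](C)[C@H:5]1[C:7](C)=O`

B: Which bonds are involved?

A: C7-C5 forms and C7-C4 breaks. In the drawing, C4-C2 and C8-C9 rise to double bonds, while C5-C8 and C9-C2 drop to single bonds. C5 ends up with the acetyl group and its hydrogen, and C4 keeps the methyl group. As drawn, from left to right, this step is a [1,5]-sigmatropic shift of an acyl group around a cyclopentadiene ring.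

B: What would one expect from the structures alone?

A: The forecaster reasoned that the carbonyl pi system could interact with the ring pi system in a bridged transition state. It expected a barrier in the usual range for acyl migrations on cyclopentadienes. The forecaster pictured the bridged geometry as the natural saddle. It expected the breaking of C7-C4 and the forming of C7-C5 to keep in step. The forecaster argued that a shift near-degenerate in bonding should have a central transition state. It expected one saddle on the path, with no hidden intermediate and no second phase.

B: Then let us walk the path. What are the conventions?

A: Barriers are counted from the minimum at the reactant end of the path; unless something else is named they are given in electronic energy, in the gas phase, at B3LYP-D3(BJ)/def2-SVP. Bond orders are Wiberg bond orders in the IAO basis and charges are IAO charges.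

B: Where do C7-C5 and C7-C4 stand on the way up?

A: At 25% of the stretch of the path in which the bonds change the electronic energy at B3LYP-D3(BJ)/def2-SVP in the gas phase is 9.4 kcal/mol above the minimum at the reactant end of the path, with C7-C5 at 2.17 Å (bond order 0.11), C7-C4 at 1.61 Å (0.82).

B: Where does the transition state lie?

A: The transition state comes at 51% of the stretch of the path in which the bonds change. The blind forecast that the transition state would be central holds: judged by how far the bond changes have come at the transition state, 49% on average (under 40% early, over 60% late), the transition state is central; the per cent of the stretch says where it lies on the way, which is another measure.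

B: How high is that saddle?

A: The calculation gives a barrier of 23.0 kcal/mol in electronic energy above the minimum at the reactant end of the path at ωB97M-V/def2-TZVP//B3LYP-D3(BJ)/def2-SVP in the gas phase. The path's own figure is a barrier of 19.7 kcal/mol in electronic energy above the minimum at the reactant end of the path at B3LYP-D3(BJ)/def2-SVP in the gas phase. The blind forecast of 26.0 kcal/mol for the barrier in electronic energy above the minimum at the reactant end of the path at B3LYP-D3(BJ)/def2-SVP in the gas phase lies 6.3 kcal/mol over the calculated value.

B: Do C7-C4 and C7-C5 change together or one after the other?

A: C7-C4 is half changed at 49% of the stretch of the path in which the bonds change, and C7-C5 is half changed at 53% of that stretch. The blind forecast that the two bonds would change together along the path is left without a verdict here.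

B: And the shape of the profile as a whole?

A: The forecast that the path would run in one stage holds: the path runs in one stage.

B: Past the saddle, what do C7-C5 and C7-C4 look like?

A: At 75% of the stretch of the path in which the bonds change the electronic energy at B3LYP-D3(BJ)/def2-SVP in the gas phase is 8.5 kcal/mol above the minimum at the reactant end of the path, with C7-C5 at 1.61 Å (bond order 0.84), C7-C4 at 2.18 Å (0.11). At 75% of that stretch the path is not yet at its end: the energy there lies 11.0 kcal/mol above the minimum at the product end of the path. The step as a whole has a -2.5 kcal/mol reaction energy in electronic energy between the minima at the two ends of the path at B3LYP-D3(BJ)/def2-SVP in the gas phase.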